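The reaction as drawn is `CC(C)c1ccc(Nc2nnc(-c3cccc4c[n:7]ccc34)c3ccccc23)cc1.C[CH2:6][Br:8]>>CC(C)c1ccc(Nc2nnc(-c3cccc4c[n+:7]([CH2:6]C)ccc34)c3ccccc23)cc1.[Br-:8]`. N7 sits in one ring of a fused pair. It carries no substituent, and each of its two ring neighbours is a carbon bearing one hydrogen. The other ring of the pair carries the rest of the molecule: a second fused ring system with two adjacent ring nitrogens and an arm of isopropylphenylamino. C6 carries a methyl group, two hydrogens and Br8.

What must change between the two sides? N7-C6 forms and C6-Br8 breaks. The product side holds a ring nitrogen with a formal positive charge, beside a bromide ion.

The step drawn here, read from left to right, is a displacement of halide from an alkyl halide by the ring nitrogen of a pyridine-type heteroarene.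

How high is the saddle point between these two sides, and how many numbers can answer that? For the energies, the setting, unless another is named: electronic energy, OrbMol v2, the gas phase, with a barrier measured from the separated molecules.

OrbMol v2 mimics ωB97M-V/def2-TZVPD; it is a neural network potential and no DFT calculation; only one starting conformer was followed.

The calculation finds a barrier that comes to 27.2 kcal/mol, in electronic energy.

What does the same saddle point look like in free energy? The treatment of low modes after Grimme gives each vibration an entropy between that of a harmonic oscillator and that of a free rotor, the softer vibrations nearer the rotor, and it keeps zero-point energy and enthalpy harmonic.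

Free energy (low modes after Grimme, 1 atm) in place of electronic energy raises the barrier by 13.2 kcal/mol.

That makes a barrier that comes to 40.4 kcal/mol, in free energy (low modes after Grimme, 1 atm).

And what does the choice of standard state do? Free energy (low modes after Grimme, 1 M) in place of electronic energy raises the barrier by 11.3 kcal/mol.

With that standard state the saddle point has a barrier that comes to 38.5 kcal/mol, in free energy (low modes after Grimme, 1 M).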